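The question: which bonds change in the step `C[NH:5][CH2:6][C:2](N)=[C:9]=[O:7]>>C[NH:5][C:9](=[O:7])[C:2](N)=[CH2:6]`, and how high is its barrier? The bond N5-C9 has to be made, and the bond C6-N5 has to be broken. The steps of its class are taken from two public data sets and computed anew: those in which the same pattern of bonds between the same elements forms, breaks and changes in order.

The reactant is a ketene. C9 stands between C2 and O7, with a double bond drawn to each, and it bears no hydrogen. C2 carries an amino group and the methylene carbon C6. C6 carries two hydrogens and the amine nitrogen N5, and N5 bears a methyl group and one hydrogen. Two carbons, C6 and C2, therefore lie between N5 and C9 in the reactant, and the reacting atoms run as a chain from N5 through C6 and C2 to C9, ending at O7.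

The nitrogen changes its carbon partner in this step. C6-N5 breaks and N5-C9 forms, while N5 keeps its methyl group and its hydrogen. No hydrogen changes place between the two drawn structures, and the amino group stays on C2. C2-C9 drops to a single bond. C6-C2 rises to a double bond. On both sides of the arrow O7 is drawn with a double bond to C9. At the saddle point four of the five labelled atoms form a ring; C9-O7, a bond that changes only in its computed order, lies outside it.

The product is an amide. C9 now bears N5 as well as O7 and C2, and C2 bears a methylene end, C6, through the new double bond.

On geometries from B3LYP-D3(BJ)/def2-SVP throughout: electronic energies in the gas phase, with barriers from the minimum at the reactant end of the path. -1.0 kcal/mol: by so much this step's barrier moves from M06-2X/def2-TZVP, 36.3 kcal/mol, to ωB97M-V/def2-TZVP, 35.3 kcal/mol. Its class, 181 steps computed alike, has a median of -1.5 kcal/mol for that change, with eight of ten from -2.2 kcal/mol to -0.9 kcal/mol: this step lies inside that span. Add the class's median to a barrier at M06-2X/def2-TZVP: in eight of ten or more of these steps the sum lay within 0.7 kcal/mol of the barrier at ωB97M-V/def2-TZVP; on a next step of the class allow for as much. This step's own sum, 34.8 kcal/mol, misses its barrier at ωB97M-V/def2-TZVP by 0.5 kcal/mol: within the allowance; with nothing added the two barriers lie 1.0 kcal/mol apart; this step is one of the 181 steps counted.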